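Look at `COC[C:8]#[N+:3][CH-:5]/[CH:7]=[CH:2]/C>>COC[C:8]1=[N:3][CH:5]=[CH:7][C@H:2]1C` and ask which bonds have to be made and which broken. One bond forms, C8-C2, and the drawing marks none as broken. What else changes in the drawing? C5-C7 rises to a double bond, C7-C2 drops to a single bond, and the triple bond at N3 is drawn double in the product. The reactant carries a formal plus on N3 and a formal minus on C5, and the product carries no formal charge. C8 and C2 are the two ends of the open chain, so a five-membered ring closes, with the methyl group on C2 and the methoxymethyl group on C8.

As drawn, from left to right, this step is a 1,5-electrocyclisation of a C-vinyl nitrile ylide.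

What do you want to know about this step? How high is the barrier, how much energy comes out, and how far do these numbers differ from level to level? The saddle point and the minima on both sides were optimised at B3LYP-D3(BJ)/def2-SVP, and every other level you meet here is a single point on those structures. The level is B3LYP-D3(BJ)/def2-SVP in the gas phase, the energies are given in electronic energy and a barrier is counted from the reactant at its lowest located minimum, unless something else is named.

The climb to the saddle point comes to a barrier of 12.6 kcal/mol at B3LYP-D3(BJ)/def2-SVP in the gas phase, in electronic energy, above the reactant at its lowest located minimum. And the whole step? It comes out as a reaction energy of -38.0 kcal/mol at B3LYP-D3(BJ)/def2-SVP in the gas phase, in electronic energy, between the reactant and the product, each at its lowest located minimum.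

Now keep the functional and change the basis set. You arrive at a barrier of 12.7 kcal/mol at B3LYP-D3(BJ)/def2-TZVP//B3LYP-D3(BJ)/def2-SVP in the gas phase, in electronic energy, above the reactant at its lowest located minimum. The whole step then stands at a reaction energy of -36.5 kcal/mol at B3LYP-D3(BJ)/def2-TZVP//B3LYP-D3(BJ)/def2-SVP in the gas phase, in electronic energy, between the reactant and the product, each at its lowest located minimum. Set against B3LYP-D3(BJ)/def2-SVP, B3LYP-D3(BJ)/def2-TZVP//B3LYP-D3(BJ)/def2-SVP moves the barrier, counted from the reactant at its lowest located minimum, by 0.1 kcal/mol: the two values count as about the same; both barriers are in electronic energy in the gas phase.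

Next comes a level with another functional and another basis set. The climb here is a barrier of 12.9 kcal/mol at M06-2X/6-31G(d)//B3LYP-D3(BJ)/def2-SVP in the gas phase, in electronic energy, above the reactant at its lowest located minimum. For the whole step you read a reaction energy of -46.6 kcal/mol at M06-2X/6-31G(d)//B3LYP-D3(BJ)/def2-SVP in the gas phase, in electronic energy, between the reactant and the product, each at its lowest located minimum. Set against B3LYP-D3(BJ)/def2-SVP, M06-2X/6-31G(d)//B3LYP-D3(BJ)/def2-SVP moves the barrier, counted from the reactant at its lowest located minimum, by 0.3 kcal/mol: the two values count as about the same; both barriers are in electronic energy in the gas phase.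

Now return to the basis set of the geometry and swap the functional. What do you get? The calculation gives a barrier of 12.2 kcal/mol at PBE0-D3(BJ)/def2-SVP//B3LYP-D3(BJ)/def2-SVP in the gas phase, in electronic energy, above the reactant at its lowest located minimum. The whole step comes to a reaction energy of -43.8 kcal/mol at PBE0-D3(BJ)/def2-SVP//B3LYP-D3(BJ)/def2-SVP in the gas phase, in electronic energy, between the reactant and the product, each at its lowest located minimum. Set against B3LYP-D3(BJ)/def2-SVP, PBE0-D3(BJ)/def2-SVP//B3LYP-D3(BJ)/def2-SVP moves the barrier, counted from the reactant at its lowest located minimum, by 0.4 kcal/mol: the two values count as about the same; both barriers are in electronic energy in the gas phase.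

Two levels remain, one functional with two basis sets. Take the first: the ring closure costs a barrier of 11.5 kcal/mol at ωB97X-D/6-311+G(d,p)//B3LYP-D3(BJ)/def2-SVP in the gas phase, in electronic energy, above the reactant at its lowest located minimum. Its whole step stands at a reaction energy of -46.4 kcal/mol at ωB97X-D/6-311+G(d,p)//B3LYP-D3(BJ)/def2-SVP in the gas phase, in electronic energy, between the reactant and the product, each at its lowest located minimum. Set against B3LYP-D3(BJ)/def2-SVP, ωB97X-D/6-311+G(d,p)//B3LYP-D3(BJ)/def2-SVP lowers the barrier, counted from the reactant at its lowest located minimum, by 1.1 kcal/mol; both barriers are in electronic energy in the gas phase.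

And the second? Here you find a barrier of 12.4 kcal/mol at ωB97X-D/def2-TZVP//B3LYP-D3(BJ)/def2-SVP in the gas phase, in electronic energy, above the reactant at its lowest located minimum. Its whole step comes to a reaction energy of -44.8 kcal/mol at ωB97X-D/def2-TZVP//B3LYP-D3(BJ)/def2-SVP in the gas phase, in electronic energy, between the reactant and the product, each at its lowest located minimum. Set against B3LYP-D3(BJ)/def2-SVP, ωB97X-D/def2-TZVP//B3LYP-D3(BJ)/def2-SVP moves the barrier, counted from the reactant at its lowest located minimum, by 0.2 kcal/mol: the two values count as about the same; both barriers are in electronic energy in the gas phase.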